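On first seeing `C[C:3](C)([CH3:7])[O:4][C:9](N(C(Nc1ccccc1)=S)n1c2cc(c(cc2[nH]c(=O)c1=O)Cl)Cl)=[O:8]>>[CH2:7]=[C:3](C)C.c1cc(ccc1)NC(=S)N(n1c2cc(Cl)c(cc2[nH]c(=O)c1=O)Cl)[C:9]([OH:8])=[O:4]`, the forecaster reasoned that the transition state should look like an ion pair. Read left to right, the step is a loss of isobutene from a tert-butyl carbamate. Before any number, what can the drawing itself settle? In the reactant C3 carries three methyl groups, one of them C7, and O4 ties C3 to the carbonyl carbon C9, which is double-bonded to O8. As drawn, O8-H7 forms, while C3-O4 and C7-H7 break. C3-C7 becomes a double bond, C9-O8 becomes a single bond, and O4-C9 turns into a double bond. Two questions remain open: how large is the barrier, and how long are the changing bonds at the transition state?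

The forecaster expected C3-O4 to stretch far ahead of the hydrogen transfer. It reasoned that C3 would take on tertiary carbocation character, stabilised by its three alkyl groups, while the carboxyl unit would take up negative charge. The forecaster pictured H7 as roughly shared between C7 and O8.

For the barrier, the forecaster reasoned from a plain tert-butyl ester in the gas phase. The forecaster argued that nothing in the gas phase would help the charge separation. The forecaster judged the thiocarbamoyl group and the dichloroquinoxalinedione ring on the nitrogen to be strongly withdrawing. It reasoned that the lone pair on that nitrogen should be less available to the carbonyl. That should make the departing carboxylate a better leaving group and should stabilise the charge separation. It also expected O8 to be a slightly weaker base, and it thought this would offset part of the gain.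

What can the calculation add to this? A neural network potential named OrbMol v2 supplied energies and coordinates. The potential imitates ωB97M-V in def2-TZVPD. A small network taught on like steps at the potential's target DFT level adjusted the electronic energies and left the geometries unchanged. The scale is gas-phase electronic energy, from the starting minimum.

What is the energy balance of the step? The step comes with a 12.9 kcal/mol reaction energy from the first minimum to the last, where the products stay together as one complex. And how high is the climb? The computed step has a barrier of 37.4 kcal/mol. The blind guess of 36.0 kcal/mol for the barrier came out 1.4 kcal/mol too low. The barrier belongs to a single initial conformer.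

Which bonds need measuring? Wiberg bond orders stem from GFN2-xTB. What do the carbonyl group and the carbon skeleton look like at the transition state? The structure there has a bond order of 1.40 for C9-O8 at the saddle, a bond order of 1.53 for O4-C9 and a bond order of 1.37 for C3-C7.

What of the hydrogen on C7? The reactant has C7-H7 at 1.09 Å at the path's start, and the saddle point has C7-H7 at 1.23 Å in the transition state. The same structure gives a bond order of 0.56 for C7-H7.

And the bond that breaks at C3? The calculation reports a bond order of 0.11 for C3-O4. The reactant has C3-O4 at 1.48 Å at the reactant end, and the saddle point has a C3-O4 length of 2.34 Å in the transition state. The forecast of 2.35 Å for C3-O4 proved 0.01 Å too long.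

One length remains, on the receiving oxygen. The computed structure shows a bond order of 0.24 for O8-H7. The product has an O8-H7 separation of 0.99 Å at the product end, and the saddle point has O8-H7 of length 1.45 Å at the transition state. The forecast of 1.30 Å for O8-H7 proved 0.15 Å too short. By both length and bond order, H7 lies more towards C7 than in the forecaster's picture of a roughly shared hydrogen. Electronic energies include no zero-point energy, and a hydrogen moves in this step.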